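Question: for the step `FC(F)(F)[C:2](=[CH2:7])/[C:6](c1ccccc1)=[CH:3]\[CH3:4]>>FC(F)(F)/[C:2]([CH3:7])=[C:6](\c1ccccc1)[CH:3]=[CH2:4]`, which bonds change, how high is the barrier and where along the path does the transition state lie?

The trifluoromethyl group sits on C2, which is doubly bonded to the methylene carbon C7. The phenyl ring sits on C6, which is joined to C2 by a single bond and doubly bonded to C3. C3 carries the methyl carbon C4, and C4 holds H4. The groups on C2 and C6 stand on internal carbons, and the termini that exchange H4 are C4 and C7. H4-C7 forms and H4-C4 breaks. C4-C3 rises to a double bond, C6-C2 rises to a double bond, C3-C6 drops to a single bond and C2-C7 drops to a single bond.

The step drawn here, read from left to right, is a [1,5]-sigmatropic hydrogen shift.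

The forecaster reasoned that H4 could bridge C4 and C7 in one smooth stage through one transition state. It expected H4-C4 and H4-C7 to change together, with neither bond leading. The forecaster judged that the driving force would be small, so the transition state should sit centrally between the two ends. The forecaster reasoned that the phenyl group would help slightly and that the trifluoromethyl group would mildly oppose that. The barrier should then stay near the intrinsic value for a hydrogen shift in an open-chain diene.

Energies are given in electronic energy at B3LYP-D3(BJ)/def2-SVP in the gas phase, unless something else is named, and a barrier is counted from the minimum at the reactant end of the path. The bond orders are of Wiberg's kind, in the IAO basis and the charges are IAO charges.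

How many stages does the path have? The blind forecast that the path would run in one stage holds: the path runs in one stage.

Along the climb, H4 is the atom to look at: at 27% of the stretch of the path in which the bonds change the electronic energy at B3LYP-D3(BJ)/def2-SVP in the gas phase is 24.9 kcal/mol above the minimum at the reactant end of the path, with H4-C7 at 1.75 Å (bond order 0.13), H4-C4 at 1.15 Å (0.80).

Where does the transition state lie? The transition state comes at 48% of the stretch of the path in which the bonds change. The blind forecast that the transition state would be central holds: judged by how far the bond changes have come, the transition state is central.

How high is the barrier? The calculation gives a 35.5 kcal/mol barrier in electronic energy above the minimum at the reactant end of the path at B3LYP-D3(BJ)/def2-SVP in the gas phase. Beside it stands a 39.8 kcal/mol barrier in electronic energy above the minimum at the reactant end of the path at ωB97M-V/def2-TZVP//B3LYP-D3(BJ)/def2-SVP in the gas phase. The blind forecast of 36.0 kcal/mol for the barrier in electronic energy above the minimum at the reactant end of the path at B3LYP-D3(BJ)/def2-SVP in the gas phase was 0.5 kcal/mol too high, which counts as a hit.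

Do the two bonds to H4 change together or one after the other? At the transition state, H4-C4 and H4-C7 are about equally far along. The blind forecast that the two bonds would change together along the path is left without a verdict here.

On the other side of the transition state, the atoms to read are C7 and C4: at 73% of the stretch of the path in which the bonds change the electronic energy at B3LYP-D3(BJ)/def2-SVP in the gas phase is 26.1 kcal/mol above the minimum at the reactant end of the path, with H4-C7 at 1.14 Å (bond order 0.81), H4-C4 at 1.79 Å (0.12). At 73% of that stretch the path is not yet at its end: the energy there lies 21.6 kcal/mol above the minimum at the product end of the path. The step has a reaction energy of 4.5 kcal/mol in electronic energy between the minima at the two ends of the path at B3LYP-D3(BJ)/def2-SVP in the gas phase.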